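The bonds that have to be made and broken are read from the labelled reaction: `O=C(C(F)(F)F)[C:3]#[N+:4][S-:2].C1CC[C:9](=[O:5])C1>>O=C(C(F)(F)F)[C:3]1=[N:4][S:2][C:9]2(CCCC2)[O:5]1`. As drawn, from left to right, this step is a 1,3-dipolar cycloaddition of a nitrile sulfide to a carbonyl group. Two bonds form, C3-O5 and S2-C9, and the drawing shows no bond cut outright. The nitrile sulfide `O=C([C:3]#[N+:4][S-:2])C(F)(F)F` contributes C3, N4 and S2: C3-N4 is drawn as a triple bond, N4 bears a positive formal charge and the terminal S2 a negative one. At C3 sits a trifluoroacetyl group, a ketone carbonyl carbon that carries a trifluoromethyl group. The partner, cyclopentanone `[O:5]=[C:9]1CCCC1`, contributes its carbonyl group, with C9 as the ring carbon and O5 as the oxygen. C9 carries two ring methylene groups. On the right stands one molecule, `O=C([C:3]1=[N:4][S:2][C:9]2(CCCC2)[O:5]1)C(F)(F)F`, drawn with no formal charges. The new bond C3-O5 joins the ketone oxygen to the carbon that bears the trifluoroacetyl group, and the new bond S2-C9 joins the terminal sulfur to the former carbonyl carbon. C3-N4 is drawn as a double bond on this side. O5-C9 drops to a single bond. The product contains a new five-membered ring built from two carbon atoms, one nitrogen, one sulfur and one oxygen. One carbon of that ring is also a member of the five-membered carbocycle, and the product is a spiro compound.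

The two reaction energies told here are taken between the separate, relaxed molecules of the two sides, as the product side's energy less the reactant side's; in this class two molecules become one; energies, geometries and harmonic frequencies alike come from B3LYP-D3(BJ)/def2-SVP, gas phase; free energies are for ideal gases at 298.15 K, each species at 1 atm. The correction of this step is +17.1 kcal/mol: its reaction energy is -31.4 kcal/mol in electronic energy and -14.3 kcal/mol in free energy. +14.7 kcal/mol is the entropy term by itself: two freely moving molecules have become one, which trades translation and rotation for vibration; the remaining +2.4 kcal/mol of the correction comes from zero-point energy and thermal enthalpy. Whatever the class, over 22,021 computed steps in which two molecules become one, the largest with 28 non-hydrogen atoms, +18.1 kcal/mol is the median correction, and from +16.1 kcal/mol to +19.7 kcal/mol lie four in five; so a step of no known class is estimated by its electronic reaction energy plus 18.1 kcal/mol, with 2.0 kcal/mol as the margin. That count is mostly of cycloadditions, though, and a whole class of any kind can lie outside its margin, often at about 15 kcal/mol. In this one class 63 steps are counted: median correction +17.1 kcal/mol, four fifths of them between +15.7 kcal/mol and +18.1 kcal/mol; this step lies inside that range. For a further step of the class: add 17.1 kcal/mol to its electronic reaction energy to obtain the one in free energy; margin 1.4 kcal/mol, that range's farthest reach from its median; what the margin covers is the correction's spread, not the error of a reaction energy. For this step the count of molecules alone leads to -13.3 kcal/mol, the calculation to -14.3 kcal/mol: a gap of 1.0 kcal/mol, inside the count's margin of 2.0 kcal/mol. With the class's median, -31.4 kcal/mol plus 17.1 kcal/mol, the estimate for this step, -14.3 kcal/mol, meets the computed value to the tenth; here the class's rule comes nearer. For steps of this kind the more reliable ωB97M-V/def2-TZVP puts the electronic reaction energy about 10 kcal/mol lower than B3LYP-D3(BJ)/def2-SVP does, which would make it about -41 kcal/mol for this step.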